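`CC/[N:1]=[N+:7](/C)[O-:3].[CH2:9]=[CH2:4]`

Let us start at the board with the ring of five reacting atoms at the saddle point: N1, N7, O3, C4 and C9. We draw the two molecules that supply them, `CC/[N:1]=[N+:7](/C)[O-:3]` and `[CH2:9]=[CH2:4]`. In the first, N1 carries the ethyl group and is double-bonded to N7. N7 carries the methyl group and O3, with a positive formal charge on N7 and a negative one on O3. The second molecule is ethene, with C9 double-bonded to C4.

Two bonds form: N1-C9 and O3-C4. N1-N7 drops to a single bond, and C9-C4 drops to a single bond. The drawn product, `CC[N:1]1[CH2:9][CH2:4][O:3][N:7]1C`, is a five-membered ring in which N1 bears the ethyl group and N7 the methyl group.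

So we have two questions on the board. How high is the barrier to this ring closure, and how far does that number differ from level to level? And what becomes of the reaction energy at each level?

We locate the saddle point and the minima on both sides at B3LYP-D3(BJ)/def2-SVP in the gas phase. Every other level here is a single point on those structures. For the accounting, energies are given in electronic energy at B3LYP-D3(BJ)/def2-SVP in the gas phase, unless something else is named, and a barrier is counted from the separated molecules. The calculation gives a barrier in electronic energy above the separated molecules at B3LYP-D3(BJ)/def2-SVP in the gas phase that comes to 21.0 kcal/mol. For the whole step we write down a reaction energy of -15.6 kcal/mol in electronic energy between the separate, relaxed molecules of the two sides at B3LYP-D3(BJ)/def2-SVP in the gas phase.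

What do we see when we change the basis set alone? The next entry on our board is a barrier in electronic energy above the separated molecules at B3LYP-D3(BJ)/def2-TZVP//B3LYP-D3(BJ)/def2-SVP in the gas phase that comes to 25.1 kcal/mol. Beside it goes a reaction energy of -9.5 kcal/mol in electronic energy between the separate, relaxed molecules of the two sides at B3LYP-D3(BJ)/def2-TZVP//B3LYP-D3(BJ)/def2-SVP in the gas phase. Going from B3LYP-D3(BJ)/def2-SVP to B3LYP-D3(BJ)/def2-TZVP//B3LYP-D3(BJ)/def2-SVP, in electronic energy in the gas phase, raises the barrier, counted from the separated molecules, by 4.1 kcal/mol.

Now we return to the basis set we began with and change the functional. This time we find a barrier in electronic energy above the separated molecules at PBE0-D3(BJ)/def2-SVP//B3LYP-D3(BJ)/def2-SVP in the gas phase that comes to 20.0 kcal/mol. The step as a whole comes out with a reaction energy of -21.8 kcal/mol in electronic energy between the separate, relaxed molecules of the two sides at PBE0-D3(BJ)/def2-SVP//B3LYP-D3(BJ)/def2-SVP in the gas phase. Going from B3LYP-D3(BJ)/def2-SVP to PBE0-D3(BJ)/def2-SVP//B3LYP-D3(BJ)/def2-SVP, in electronic energy in the gas phase, moves the barrier, counted from the separated molecules, by 1.0 kcal/mol, which counts as about the same.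

Two levels remain, and they share a basis set. We take them one at a time. The first entry is a barrier in electronic energy above the separated molecules at M06-2X/6-311+G(d,p)//B3LYP-D3(BJ)/def2-SVP in the gas phase that comes to 24.1 kcal/mol. With it we note a reaction energy of -20.3 kcal/mol in electronic energy between the separate, relaxed molecules of the two sides at M06-2X/6-311+G(d,p)//B3LYP-D3(BJ)/def2-SVP in the gas phase. Going from B3LYP-D3(BJ)/def2-SVP to M06-2X/6-311+G(d,p)//B3LYP-D3(BJ)/def2-SVP, in electronic energy in the gas phase, raises the barrier, counted from the separated molecules, by 3.1 kcal/mol.

The final column holds a barrier in electronic energy above the separated molecules at ωB97X-D/6-311+G(d,p)//B3LYP-D3(BJ)/def2-SVP in the gas phase that comes to 26.4 kcal/mol. Under it we write a reaction energy of -16.3 kcal/mol in electronic energy between the separate, relaxed molecules of the two sides at ωB97X-D/6-311+G(d,p)//B3LYP-D3(BJ)/def2-SVP in the gas phase. Going from B3LYP-D3(BJ)/def2-SVP to ωB97X-D/6-311+G(d,p)//B3LYP-D3(BJ)/def2-SVP, in electronic energy in the gas phase, raises the barrier, counted from the separated molecules, by 5.4 kcal/mol.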